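Student: Given these two molecules, how do I walk through their reaction from the drawing alone?

Tutor: Let us aim at one pointed question: when the system stands at its transition state, how much of the new ring is there? Here is the step: `C[C:3]#[N+:9][S-:2].C/[N:8]=[CH:4]/CCC#N>>C[C:3]1=[N:9][S:2][C@@H:4](CCC#N)[N:8]1C`. The step drawn here, read from left to right, is a 1,3-dipolar cycloaddition of a nitrile sulfide to an imine. Partner A is `C[C:3]#[N+:9][S-:2]`, which bears S2, C3 and N9, and partner B is `C/[N:8]=[CH:4]/CCC#N`, which bears C4 and N8.

Look at partner A. A methyl group sits on C3, C3 is drawn triple-bonded to N9, and N9 carries S2, with a formal plus charge on N9 and a formal minus charge on S2. Now partner B. N8 bears a methyl group and is drawn double-bonded to C4, and C4 carries a hydrogen and a chain of two methylene groups that ends in a cyano group. The product has a five-membered ring and no formal charges.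

Compare the two sides atom by atom. C3-N8 forms and S2-C4 forms, so two bonds are new, while N9 and S2 stay joined. N8-C4 drops to a single bond, and C3-N9 is drawn triple on the left and double on the right. In the product, C4 has four different neighbours: hydrogen, S2, N8 and the chain.

The drawing stops there, and numbers must take over. To speak of bonds in numbers we need one convention: the charges are IAO charges and the bond orders are of Wiberg's kind, in the IAO basis, at B3LYP-D3(BJ)/def2-SVP. How long are the new bonds at the transition state, and how far has each come?

The optimised structure has C3-N8 at 2.06 Å and S2-C4 at 2.78 Å at the transition state. At the other end of the path we meet C3-N8 measuring 1.39 Å at the product end of the path and S2-C4 measuring 1.86 Å. Now the progress of each bond. C3-N8 has made 27% of its change in bond order at the transition state, and S2-C4 has made 22% of its change in bond order. On average the two forming bonds stand at 25% of their change in bond order. One further measure of the pair is a synchronicity of 0.89 at the transition state. What of the two bonds that lose order? The same structure has C3-N9 with a bond order of 2.22 at the transition state and N8-C4 with a bond order of 1.70. The saddle point is early.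

Only now do we turn to energy. What follows is free energy (harmonic, 1 M) at ωB97M-V/def2-TZVP on geometries from B3LYP-D3(BJ)/def2-SVP in the gas phase, with each barrier counted from the complex of the two partners, wherever nothing else is named. How high is the climb? The calculation gives a 16.7 kcal/mol barrier above the complex of the two partners, in free energy (harmonic, 1 M) at ωB97M-V/def2-TZVP//B3LYP-D3(BJ)/def2-SVP in the gas phase. What does it cost to bend each partner into shape? The electronic distortion energy of partner A at B3LYP-D3(BJ)/def2-SVP in the gas phase, 15.0 kcal/mol, is larger than that of partner B, 7.9 kcal/mol. Against that cost stands an electronic interaction energy of -24.9 kcal/mol between the two distorted partners at the transition state at B3LYP-D3(BJ)/def2-SVP in the gas phase.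

Where does the step end? The path closes with a -27.4 kcal/mol reaction energy between the minima at the two ends of the path, in free energy (harmonic, 1 M) at ωB97M-V/def2-TZVP//B3LYP-D3(BJ)/def2-SVP in the gas phase.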